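The question is how long the forming bond is at the transition state of the step `C(N(c1[c:9]cc(cn1)OC)C[CH:1]=[CH2:8])(=O)c1c(C)cc(cc1)F>>Cc1cc(F)ccc1C(=O)N1c2[c:9]([CH2:8][CH:1]C1)cc(OC)cn2`, how high the barrier stands, and where the step ends. C9 is a carbon of a pyridine ring that bears a methoxy group. As drawn, C9 carries no hydrogen and holds the unpaired electron. Its neighbour in the ring carries the amide nitrogen, which also holds the allyl chain and an aroyl group with a fluorine and an ortho methyl group. C8 is the terminal methylene of the allyl chain, and C1 is the alkene carbon next to it. One bond forms, C8-C9, and it closes the new ring. In the same step C8-C1 falls to a single bond, and the product is drawn with its unpaired electron on C1. In kind, the step is a closure of a six-membered ring by an aryl radical at an allyl group.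

The forecaster reasoned that the aryl radical should be very reactive and should meet a small intrinsic barrier. It expected a strongly exothermic step with an early transition state. Bending the tether back toward C9 should cost energy, and so should lost conjugation at the amide nitrogen. The forecaster concluded that this cost would add to the intrinsic barrier, and that C8-C9 would be long at the transition state.

The optimised transition state has C8-C9 of length 2.33 Å at the saddle, beside a C8-C1 separation of 1.34 Å at the saddle point. In the reactant, the computation yields a C8-C1 separation of 1.32 Å at the reactant end. The closed ring carries C8-C9 at 1.51 Å at the product end of the path, together with C8-C1 measuring 1.49 Å at the path's end. The blind forecast of 2.30 Å for C8-C9 at the saddle point is 0.03 Å shorter than the calculated value.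

How high is the transition state? The source of both energies and geometries is OrbMol v2, which is a neural network potential. The scale is gas-phase electronic energy, from the starting minimum. Ring closure faces a barrier of 4.5 kcal/mol. The blind guess of 7.5 kcal/mol for the barrier lies 3.0 kcal/mol over the calculated value. Where does the step finish? The ring closure comes with a reaction energy that comes to -40.3 kcal/mol from the first minimum to the last. A single starting conformer stands behind the barrier. The potential approximates ωB97M-V with def2-TZVPD.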